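Groups on and next to the reacting atoms, straight off the drawing: `C[N+:3](=[CH2:1])[N-:6]C(=O)C(F)(F)F.CS(=O)(=O)[C:9](C)=[CH2:5]>>CS(=O)(=O)[C@:9]1(C)[CH2:1][N:3](C)[N:6](C(=O)C(F)(F)F)[CH2:5]1`. As drawn, from left to right, this step is a 1,3-dipolar cycloaddition of an azomethine imine to an alkene.

Left side, the azomethine imine. C1 is a methylene end, doubly bonded to N3. N3 carries a methyl group and the formal plus charge, and its third neighbour is N6. N6 carries the formal minus charge and a trifluoroacetyl group, attached through its carbonyl carbon.

Now the alkene. Its double bond joins C5, a methylene end, to C9. C9 carries no hydrogen: its two substituents are a methyl group and a methylsulfonyl group, the latter attached through sulfur. That sulfur also bears two oxygens and a methyl group of its own.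

Right side, a single molecule: a five-membered ring made of C1, N3, N6, C5 and C9, with the two nitrogens as direct neighbours. Two bonds form, and they tie the two molecules to each other. C1-C9 is new, joining the methylene end of the azomethine imine to the substituted alkene carbon. N6-C5 is new as well, joining the negatively charged nitrogen to the methylene end of the alkene. C1-N3 drops to a single bond. C9-C5 drops to a single bond too. The formal charges on N3 and N6 are gone from the drawn product. C9 now has four different neighbours and is drawn as a stereocentre with a defined configuration.

All energies are electronic energies in the gas phase; both levels are run on one set of geometries, from B3LYP-D3(BJ)/def2-SVP; by reaction energy is meant the difference between the separate, relaxed molecules of the two sides. This step's reaction energy reads -48.6 kcal/mol at B3LYP-D3(BJ)/def2-SVP and -36.6 kcal/mol at B3LYP-D3(BJ)/def2-TZVP; the shift is +12.0 kcal/mol. Among the 238 steps counted for this class, the median shift is +8.8 kcal/mol, with eight of ten between +8.0 kcal/mol and +10.1 kcal/mol; among those counted, this step lies over that span. On a further step of the class, add 8.8 kcal/mol to the value at B3LYP-D3(BJ)/def2-SVP, and the result estimates that step's reaction energy at B3LYP-D3(BJ)/def2-TZVP, usually to within 1.3 kcal/mol, that span's farthest reach from its median; the margin is on the shift between the two levels alone, not on how accurate either level is. Worked on this step, -48.6 kcal/mol plus 8.8 kcal/mol makes -39.8 kcal/mol, where B3LYP-D3(BJ)/def2-TZVP gives -36.6 kcal/mol; the difference, 3.2 kcal/mol, is outside the margin.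

How often such an estimate holds was counted on some computed cases of the class; for further cases it may hold less often.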